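`C1CC(/[C:1]([CH3:4])=[CH:5]/[CH:3]=[O:8])C1`

Note to self, start from the drawing. The cyclobutyl group and the methyl carbon C4 both sit on C1, C5 carries one hydrogen and links C1 to C3, and C3 is the aldehyde carbon, joined to O8: `C1CC(/[C:1]([CH3:4])=[CH:5]/[CH:3]=[O:8])C1>>C1CC([C:1](=[CH2:4])/[CH:5]=[CH:3]\[OH:8])C1`.

The step drawn here, read from left to right, is a [1,5] sigmatropic shift of hydrogen from a methyl group, cis to the carbonyl group, to the oxygen of an enone or enal, giving a dienol.

The reactant `[CH3:4]/[C:1](=[CH:5]\[CH:3]=[O:8])C1CCC1` is an enal: C1-C5 and C3-O8 are drawn double, with C5-C3 single between them. H4 is one of the three hydrogens on C4, and O8 bears no hydrogen. H4-C4 breaks and H4-O8 forms. C4-C1 rises to a double bond, and C1-C5 drops to a single bond. C5-C3 rises to a double bond, and C3-O8 drops to a single bond. New in the dienol `[CH2:4]=[C:1](/[CH:5]=[CH:3]\[OH:8])C1CCC1` are the hydroxyl group at C3, with the former H4 on O8, and the methylene end at C4.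

Counted from the reactant at its lowest located minimum: electronic energies, gas phase, geometries from B3LYP-D3(BJ)/def2-SVP throughout. 29.7 kcal/mol at M06-2X/def2-TZVP, 30.2 kcal/mol at ωB97M-V/def2-TZVP: this step's barrier moves by +0.5 kcal/mol between the two. Computed alike, 225 steps of its class show a median move of +0.5 kcal/mol; between +0.2 kcal/mol and +0.8 kcal/mol fall eight of ten moves: this step lies inside that span. For a next step computed alike, put the ωB97M-V/def2-TZVP barrier at the M06-2X/def2-TZVP barrier plus the class's median, allowance 0.3 kcal/mol: eight of ten or more of the steps counted came within the allowance. By themselves this step's two barriers differ by 0.5 kcal/mol; the class's median added gives a sum of 30.2 kcal/mol, 0.0 kcal/mol away: within the allowance. This step is one of the 225 steps counted.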